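In `C[C:4]#[N+:3][CH2-:9]` the reacting ends differ at a glance: C4 bears a methyl group, whereas C9 is a bare methylene end with a formal negative charge, and N3 between them carries the formal positive charge. In `C[C:1](C1CC1)=[CH2:2]` the same contrast appears across the double bond: C1 bears a methyl group and a cyclopropyl ring, and C2 is a methylene end with no substituent at all. Each molecule brings one substituted and one unsubstituted reacting carbon.

Two pairings are open to them, and each forms two new carbon-carbon bonds within a five-membered ring. The substituted carbon at substituted carbon path is drawn as `C[C:4]#[N+:3][CH2-:9].C[C:1](C1CC1)=[CH2:2]>>C[C:4]1=[N:3][CH2:9][CH2:2][C@:1]1(C)C1CC1`. Here C4-C1 forms and C9-C2 forms, which leads to `C[C:4]1=[N:3][CH2:9][CH2:2][C@:1]1(C)C1CC1`, where C1 and C4, the two substituted carbons, are ring neighbours. The substituted carbon at unsubstituted carbon path is drawn as `C[C:4]#[N+:3][CH2-:9].C[C:1](C1CC1)=[CH2:2]>>C[C:4]1=[N:3][CH2:9][C@@:1](C)(C2CC2)[CH2:2]1`. There C4-C2 forms and C9-C1 forms, which leads to `C[C:4]1=[N:3][CH2:9][C@@:1](C)(C2CC2)[CH2:2]1`, where C1 sits between the two methylene carbons C9 and C2. On both paths the C1-C2 double bond drops to a single bond, and the C4-N3 triple bond drops to a double bond. The two products are isomers, and the fork lies in which end of the chain of C4, N3 and C9 meets which end of the double bond.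

From the structures alone, a blind forecast could take sides on this fork. The forecaster reasoned that C9 would behave as a carbanion-like end and C4 as an electrophilic one, probably mistakenly, since in simple nitrile ylides the nitrile carbon, here C4, is usually the more nucleophilic end. It expected the double bond to be rich in electrons, with the methyl and cyclopropyl groups on C1 acting as donors. The forecaster thought that C2 should be the end most open to an incoming electrophile. It expected positive character to gather on C1 as C4 reached for C2, with the cyclopropyl ring stabilising that charge. The forecaster argued that C9 would then close onto C1. It judged that the doubly substituted C1 should pair with the bare C9 and stay clear of the methyl-bearing C4. The forecaster expected that the substituted carbon at unsubstituted carbon path would have the lower barrier.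

What follows is electronic energy at ωB97M-V/def2-TZVP on geometries from B3LYP-D3(BJ)/def2-SVP in the gas phase wherever nothing else is named, with each barrier counted from the separated molecules. The blind forecast that the substituted carbon at unsubstituted carbon path would have the lower barrier does not hold: the barrier in electronic energy above the separated molecules at ωB97M-V/def2-TZVP//B3LYP-D3(BJ)/def2-SVP in the gas phase on the substituted carbon at unsubstituted carbon path, 9.2 kcal/mol, and that on the substituted carbon at substituted carbon path, 8.3 kcal/mol, are about the same.

The two saddle points can now be looked at in turn, starting from the lengths of the forming bonds. For the pairing of C4 with C1, C9-C2 at the transition state of the substituted carbon at substituted carbon path, 2.50 Å, is longer than C4-C1, 2.42 Å. For the pairing of C4 with C2, C4-C2 at the transition state of the substituted carbon at unsubstituted carbon path, 2.40 Å, is shorter than C9-C1, 2.52 Å.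

For the energy of the two saddle points, the barrier in electronic energy above the separated molecules at ωB97M-V/def2-TZVP//B3LYP-D3(BJ)/def2-SVP in the gas phase of the substituted carbon at substituted carbon path and that of the substituted carbon at unsubstituted carbon path lie 0.9 kcal/mol apart, which counts as about the same. The substituted carbon at substituted carbon path and the substituted carbon at unsubstituted carbon path lie too close to name a winner.

What remains is to ask how the two saddle points are built. By bond order is meant the Wiberg bond order in the IAO basis, at B3LYP-D3(BJ)/def2-SVP. The transition state is early in both paths, and the two paths are about the same in the mean share of their change in bond order that the two forming bonds have made and the synchronicity, all at the transition state. Within each path the same question can be put to the pair of forming bonds. On the pairing of C4 with C1, C9-C2 and C4-C1 are about equally far along at the transition state of the substituted carbon at substituted carbon path. On the pairing of C4 with C2, C4-C2 and C9-C1 are about equally far along at the transition state of the substituted carbon at unsubstituted carbon path.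

The products can be set side by side as well. The reaction energy in electronic energy between the separate, relaxed molecules of the two sides at ωB97M-V/def2-TZVP//B3LYP-D3(BJ)/def2-SVP in the gas phase on the substituted carbon at unsubstituted carbon path, -76.7 kcal/mol, and that on the substituted carbon at substituted carbon path, -76.4 kcal/mol, are about the same. One further comparison stays with the barriers. The barrier in electronic energy above the separated molecules at B3LYP-D3(BJ)/def2-SVP in the gas phase on the substituted carbon at unsubstituted carbon path, 6.1 kcal/mol, and that on the substituted carbon at substituted carbon path, 5.3 kcal/mol, are about the same.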